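`Br[C:7]([CH:8]=[CH2:6])=[CH2:3].C1CC1[CH:1]=[O:2]>>Br[C:7]1=[CH:8][CH2:6][O:2][C@@H:1](C2CC2)[CH2:3]1`

`Br[C:7]([CH:8]=[CH2:6])=[CH2:3].C[CH:1]=[O:2]>>C[C@H:1]1[CH2:3][C:7](Br)=[CH:8][CH2:6][O:2]1`

The two reactions shown share their class: either one, taken from left to right as drawn, is a hetero-Diels-Alder reaction of a diene with a heterodienophile.

Same in the cyclopropyl member and the methyl member: the left-hand side holds the diene, a four-carbon chain C3, C7, C8, C6 with double bonds C3-C7 and C8-C6 and a bromine on C7, plus an aldehyde with its carbon-oxygen double bond C1-O2. The right-hand side of each is one molecule, a six-membered ring running C1, C3, C7, C8, C6, O2. New on the right-hand side in both: two single bonds, C3-C1 and C6-O2. The double bonds of the left-hand side are gone: C3-C7 drops to a single bond, C8-C6 drops to a single bond, C1-O2 drops to a single bond. C7-C8, single on the left-hand side, rises to a double bond. The one changed group sits on C1: a cyclopropyl ring in the cyclopropyl member, a methyl group in the methyl member. On the left-hand side it is attached to the carbonyl carbon C1, on the right-hand side to the ring carbon C1 between O2 and C3. In each case that is directly on an atom whose bonds change.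

A difference of 1.0 kcal/mol or less is too close to call; above that, the lower reaction energy is the more negative or less positive one; the same structures, optimised at B3LYP-D3(BJ)/def2-SVP, are used for both kinds of energy, and the harmonic frequencies come from that level; right-hand side less left-hand side, taken between the separate, relaxed molecules of the two sides: that is either member's reaction energy; only the kind of energy changes; level and medium stay B3LYP-D3(BJ)/def2-SVP and the gas phase; in the free energies the temperature is 298.15 K and each molecule is an ideal gas at 1 atm; both reactions join two molecules into one; the entropy lost with the free motion of two molecules enters only the free energy, with a plus sign.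

The cyclopropyl member has a reaction energy of -25.5 kcal/mol in electronic energy, the methyl member one of -28.2 kcal/mol; the two differ by 2.7 kcal/mol, with the methyl member the lower.

Taken in free energy, the reaction energy is -6.5 kcal/mol in the cyclopropyl member's case and -9.0 kcal/mol in the methyl member's; the two differ by 2.5 kcal/mol, with the methyl member the lower.

The difference, the methyl member's reaction energy less the cyclopropyl member's, is what a formal exchange would cost or give: the methyl member's reaction forwards together with the cyclopropyl member's backwards.

The step from electronic energy to free energy changes the reaction energy of the cyclopropyl member by +19.0 kcal/mol and that of the methyl member by +19.2 kcal/mol; that takes the difference from -2.7 kcal/mol to -2.5 kcal/mol: a change of 0.2 kcal/mol.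

Within the class (479 counted pairs from 470 reactions), signs aside, the median is 18.9 kcal/mol for a reaction energy's shift and 0.3 kcal/mol for a difference's change, and 0.7 kcal/mol bounds the change in eight pairs out of ten; a lower member is named in electronic energy in 337 pairs; in free energy that member stays lower in 317, gives way in none, and the call is too close in 20; this pair was itself counted.

Looking ahead to the next pair of this class, the difference in electronic energy is kept as the estimate in free energy, with 0.7 kcal/mol either way covering eight cases out of ten; the ranking is kept in 317 of 337 ranked pairs; for a single reaction energy the median shift is 18.9 kcal/mol, two times the difference's 0.3 kcal/mol or more; the counts compare one setting with the other and give no verdict on the harmonic treatment.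

In this pair the difference changes by 0.2 kcal/mol, within the rule's 0.7 kcal/mol; and the methyl member keeps the lower reaction energy from electronic energy to free energy.

How often such an estimate holds was counted on some computed cases of the class; for further cases it may hold less often.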